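The bonds to be made and broken can be read straight off the drawing: `COC(=O)C[C:6]#[N+:4][S-:7].CC(C)(C)[C:5]#[CH:8]>>COC(=O)C[c:6]1[n:4][s:7][c:5](C(C)(C)C)[cH:8]1`. Two bonds form: C6-C8 joins the nitrile carbon to the alkyne carbon that carries the hydrogen, and S7-C5 joins the sulfur to the alkyne carbon that carries the tert-butyl group. A synthetic chemist looks next for what has to break, and nothing here breaks outright. C6-N4 is drawn as a triple bond on the left and as a ring bond on the right, and C8-C5 is drawn the same way. The methylene with the ester group stays on C6, the tert-butyl group stays on C5 and the hydrogen stays on C8. The product carries a five-membered ring of three carbons, one nitrogen and one sulfur, with the tert-butyl carbon bonded to sulfur and the carbon of the ester side chain bonded to nitrogen.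

As drawn, from left to right, this step is a 1,3-dipolar cycloaddition of a nitrile sulfide to an alkyne.

Anyone planning this reaction has plain questions. How high is the barrier on the way to the saddle point? How much energy comes out between the separated starting molecules and the ring product? And how far do those two numbers differ from one level of theory to another?

The saddle point and the minima on both sides were optimised at B3LYP-D3(BJ)/def2-SVP in gas phase, and every other level used here is a single point on those structures. The level is B3LYP-D3(BJ)/def2-SVP in the gas phase and the energies are given in electronic energy, unless something else is named; a barrier is counted from the separated molecules.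

The saddle point stands at a 4.1 kcal/mol barrier in electronic energy above the separated molecules at B3LYP-D3(BJ)/def2-SVP in the gas phase. For the whole step the calculation has a reaction energy of -84.5 kcal/mol in electronic energy between the separate, relaxed molecules of the two sides at B3LYP-D3(BJ)/def2-SVP in the gas phase.

Now for the single points, one name at a time. The way to the saddle point comes out as an 8.9 kcal/mol barrier in electronic energy above the separated molecules at M06-2X/6-31G(d)//B3LYP-D3(BJ)/def2-SVP in the gas phase. The whole step comes to a reaction energy of -86.2 kcal/mol in electronic energy between the separate, relaxed molecules of the two sides at M06-2X/6-31G(d)//B3LYP-D3(BJ)/def2-SVP in the gas phase. Set against B3LYP-D3(BJ)/def2-SVP, M06-2X/6-31G(d)//B3LYP-D3(BJ)/def2-SVP raises the barrier, counted from the separated molecules, by 4.8 kcal/mol, both in electronic energy in the gas phase.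

The next single point has the saddle point at a 10.5 kcal/mol barrier in electronic energy above the separated molecules at M06-2X/6-311+G(d,p)//B3LYP-D3(BJ)/def2-SVP in the gas phase. Between the two ends of the step lies a reaction energy of -82.0 kcal/mol in electronic energy between the separate, relaxed molecules of the two sides at M06-2X/6-311+G(d,p)//B3LYP-D3(BJ)/def2-SVP in the gas phase. Set against B3LYP-D3(BJ)/def2-SVP, M06-2X/6-311+G(d,p)//B3LYP-D3(BJ)/def2-SVP raises the barrier, counted from the separated molecules, by 6.4 kcal/mol, both in electronic energy in the gas phase.

The remaining single point has the saddle point at an 11.9 kcal/mol barrier in electronic energy above the separated molecules at ωB97X-D/def2-TZVP//B3LYP-D3(BJ)/def2-SVP in the gas phase. The ring product then lies at a reaction energy of -86.9 kcal/mol in electronic energy between the separate, relaxed molecules of the two sides at ωB97X-D/def2-TZVP//B3LYP-D3(BJ)/def2-SVP in the gas phase. Set against B3LYP-D3(BJ)/def2-SVP, ωB97X-D/def2-TZVP//B3LYP-D3(BJ)/def2-SVP raises the barrier, counted from the separated molecules, by 7.7 kcal/mol, both in electronic energy in the gas phase.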